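`FC(F)(F)CC[S@H+:3][SiH2-:5]>>FC(F)(F)CC[S:3][SiH3:5]`

`COc1cccc(CC[S@@H+:3][SiH2-:5])c1>>COc1cccc(CC[S:3][SiH3:5])c1`

Each of the two reactions drawn here, read from left to right, is a shift of a hydrogen from sulfur to silicon in the Lewis adduct of a silylene with a single thiol molecule, the second half of the insertion into the S-H bond, computed in the gas phase.

One swap separates the two: the trifluoromethyl member has a trifluoromethyl group at the end of its chain where the 3-methoxyphenyl member has a 3-methoxyphenyl group. Everything else is common to both. Start at the reacting end. In each reactant, S3 holds three atoms: H3, Si5 and a methylene carbon of a two-carbon chain. S3 carries the formal plus charge. Si5 carries the formal minus charge and, besides S3, holds two hydrogens that stay put. In both members Si5-H3 forms and S3-H3 breaks, and S3 and Si5 stay joined in the drawing. Now, where the swap sits. From S3 the chain runs through two methylene carbons, and the varied group hangs on the second of them. So it sits on no reacting atom and on no neighbour of one: two carbons lie between it and S3. In the 3-methoxyphenyl member the group is a benzene ring attached through one ring carbon, with the methoxy group meta to that attachment. Each product is neutral: S3 has two bonds, one to the chain and one to Si5, and Si5 holds three hydrogens.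

Every barrier below is an electronic energy in the gas phase; each structure is the one optimised at B3LYP-D3(BJ)/def2-SVP, whatever the level of its energy; a gap is called only where it is larger than 1.0 kcal/mol; both members' barriers are counted from the reactant at its lowest located minimum.

At M06-2X/def2-TZVP the calculation gives 17.4 kcal/mol for the trifluoromethyl member and 19.5 kcal/mol for the 3-methoxyphenyl member, a gap of 2.1 kcal/mol with the trifluoromethyl member as the lower.

For the trifluoromethyl member the barrier at ωB97M-V/def2-TZVP is 18.6 kcal/mol, for the 3-methoxyphenyl member it is 20.7 kcal/mol, a gap of 2.1 kcal/mol with the trifluoromethyl member as the lower.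

The trifluoromethyl member's barrier moves by +1.2 kcal/mol from M06-2X/def2-TZVP to ωB97M-V/def2-TZVP, the 3-methoxyphenyl member's by +1.2 kcal/mol: taken as the 3-methoxyphenyl member's barrier less the trifluoromethyl member's, the gap is +2.1 kcal/mol before the change and after, the same to the tenth.

Among 123 counted pairs that 117 reactions of the class form, a gap moves by 0.1 kcal/mol in the median where a barrier moves by 1.1 kcal/mol (sizes alone), and by 0.3 kcal/mol or less in eight pairs of ten; 61 of the pairs have a gap that is called at M06-2X/def2-TZVP: at ωB97M-V/def2-TZVP the order is kept in 57 of these, turned round in none and too close to call in 4; the class's count takes in this pair too.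

Should a further pair of this class come up, the gap at M06-2X/def2-TZVP stands for the gap at ωB97M-V/def2-TZVP, give or take 0.3 kcal/mol in eight cases of ten; a single barrier is another matter: its median move, 1.1 kcal/mol, is at least twice the gap's, 0.1 kcal/mol; what is counted is what the change of level does to a pair's gap, not the error of either level.

This pair's gap moves by 0.0 kcal/mol, within the allowance of 0.3 kcal/mol; the pair's order holds: the trifluoromethyl member has the lower barrier at M06-2X/def2-TZVP and at ωB97M-V/def2-TZVP.

How often such an estimate holds was counted on some computed cases of the class; for further cases it may hold less often.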